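Start with the open chain, `C[C-:4]=[N+:2]=[CH:9]/[CH:8]=[CH:7]/C`. C4 carries a methyl group and the formal negative charge, and it is double-bonded to N2, which carries the formal positive charge. N2 is in turn double-bonded to C9, C9 is joined by a single bond to C8, and C8 is double-bonded to C7, the chain end with the second methyl group. The product `C[C:4]1=[N:2][CH:9]=[CH:8][CH:7]1C` is a ring of five atoms made up of C4, N2, C9, C8 and C7. To get there, C7-C4 forms, C7-C8 drops to a single bond, C9-C8 rises to a double bond, and C9-N2 drops to a single bond. No bond is broken outright, and the formal charges are gone in the drawn product.

How hard should this closure be? The forecaster reasoned that the barrier would depend on how readily the two chain ends can be bent toward each other. It thought the two methyl groups would get in the way very little. The forecaster argued that the main cost should be bending the cumulated unit at nitrogen and twisting the backbone. It reasoned that the charge-separated open form should lie high in energy, so the closure should be easy and strongly energy-releasing. For that same reason the forecaster expected the new bond to be still rather long at the saddle point.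

Now to the saddle point itself, where the reacting atoms form the ring of five. The calculation gives a C7-C4 distance of 2.43 Å at the transition state, against a C7-C4 distance of 1.52 Å at the product end of the path. On that distance: the blind forecast of 2.20 Å for C7-C4 at the transition state was 0.23 Å too short. How far has the bonding come at this point? A word on definitions: charges are IAO charges and bond orders are Wiberg bond orders in the IAO basis, at B3LYP-D3(BJ)/def2-SVP. The calculation gives a bond order of 0.32 for C7-C4 at the transition state, and C7-C4 has made 25% of its change in bond order. Around the rest of the ring it finds a bond order of 1.53 for C7-C8, a bond order of 1.36 for C9-C8 and a bond order of 1.39 for C9-N2. As for where this point lies between the two ends, the transition state is early, and along the path the bonds change in one stage.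

That leaves the energies, and for these energies are given in electronic energy at ωB97M-V/def2-TZVP//B3LYP-D3(BJ)/def2-SVP in the gas phase, unless something else is named, and a barrier is counted from the minimum at the reactant end of the path. The calculation gives a barrier of 10.0 kcal/mol in electronic energy above the minimum at the reactant end of the path at ωB97M-V/def2-TZVP//B3LYP-D3(BJ)/def2-SVP in the gas phase. The ring product sits at a reaction energy of -48.9 kcal/mol in electronic energy between the minima at the two ends of the path at ωB97M-V/def2-TZVP//B3LYP-D3(BJ)/def2-SVP in the gas phase. On the height of the climb: the blind forecast of 12.0 kcal/mol for the barrier in electronic energy above the minimum at the reactant end of the path at ωB97M-V/def2-TZVP//B3LYP-D3(BJ)/def2-SVP in the gas phase was 2.0 kcal/mol too high, which counts as a hit.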